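Exam question: how does the step `C[C:1](/[CH:5]=[C:9](/c1ccncc1)[CH:8]=[CH2:4])=[C:7]=O>>C[C:1]1=[CH:5][C:9](c2ccncc2)=[CH:8][CH2:4][C:7]1=O` take place, how high is its barrier and where does it end?

C7-C4 forms, joining the ketene carbon C7 to the methylene end C4. Nothing is broken outright. Along the chain, C1-C5 and C9-C8 rise to double bonds, while C7-C1, C5-C9 and C8-C4 drop to single bonds. C1 bears a methyl group, C7 bears the ketene oxygen, C9 bears the pyridine ring, and C4 carries only its two hydrogens. The new carbocycle of the drawn product has six atoms. The step drawn here, read from left to right, is a six-electron ring closure of a dienylketene to a cyclohexa-2,4-dienone.

How long is the new bond at the saddle point? The optimised structure has a C7-C4 distance of 2.23 Å at the transition state, against a C7-C4 distance of 1.52 Å at the product end of the path.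

The charges are IAO charges and the bond orders are of Wiberg's kind, in the IAO basis, at B3LYP-D3(BJ)/def2-SVP. On that footing, how far has each bond come? C7-C4 has made 25% of its change in bond order at the transition state, with a bond order of 0.26 for C7-C4. Along the chain, the saddle point has a bond order of 1.28 for C1-C5 and a bond order of 1.20 for C9-C8. The other three chain bonds stand at a bond order of 1.42 for C7-C1, a bond order of 1.49 for C5-C9 and a bond order of 1.64 for C8-C4.

Which charge does each end of the forming bond carry? The calculation places 0.44 e on C7 at the reactant end of the path and 0.39 e on C7 at the transition state. The methylene carbon carries -0.28 e on C4 at the reactant end of the path and -0.32 e on C4 at the transition state.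

Where does this structure lie between the two ends? The saddle point is early, and the path runs in one stage.

How high is the step? The level is ωB97M-V/def2-TZVP//B3LYP-D3(BJ)/def2-SVP in the gas phase and the energies are given in electronic energy, unless something else is named; a barrier is counted from the minimum at the reactant end of the path. The computed step has a barrier of 9.9 kcal/mol in electronic energy above the minimum at the reactant end of the path at ωB97M-V/def2-TZVP//B3LYP-D3(BJ)/def2-SVP in the gas phase.

Where does it end? The computed path closes with a -33.3 kcal/mol reaction energy in electronic energy between the minima at the two ends of the path at ωB97M-V/def2-TZVP//B3LYP-D3(BJ)/def2-SVP in the gas phase.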